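Look at the two ends of the open chain in `O=[C:8]=[CH:6]/[CH:1]=[CH:2]\[CH:9]=[CH:5]/c1ccoc1>>O=[C:8]1[CH:6]=[CH:1][CH:2]=[CH:9][C@@H:5]1c1ccoc1`: one end is a ketene group, the other carries a furan ring. As drawn, from left to right, this step is a six-electron ring closure of a dienylketene to a cyclohexa-2,4-dienone. What is the reactant, then? It is a chain of six carbons, running C8, C6, C1, C2, C9, C5. C8 is the ketene carbon: it holds a double bond to oxygen and a double bond to C6, and it carries no hydrogen. C1-C2 and C9-C5 are drawn as double bonds, with single bonds at C6-C1 and C2-C9. C5 bears one hydrogen and the furan ring, which is joined through a ring carbon one atom away from the ring oxygen. And the product? You have a ketone with six carbons in its ring, and the furan ring is a substituent on that ring. Which bond is new? It is C8-C5, and it closes the ring. Which bonds are gone? None breaks. C8-C6 drops to a single bond, as do C1-C2 and C9-C5. C6-C1 rises to a double bond, and C2-C9 rises to a double bond. C8 is now the ketone carbon. C5 has four different neighbours: hydrogen, the furan carbon, C8 and C9. It is drawn as a stereocentre of one configuration. The energies are electronic, in the gas phase; one set of geometries, optimised at B3LYP-D3(BJ)/def2-SVP, serves both levels; a reaction energy is the difference between the reactant and the product, each at its lowest located minimum. The reaction energy of this step is -19.5 kcal/mol at M06-2X/def2-TZVP, -22.8 kcal/mol at ωB97M-V/def2-TZVP: a shift of -3.3 kcal/mol. Among the 127 steps counted for this class, the shift has its median at -2.3 kcal/mol; -3.1 kcal/mol to -1.8 kcal/mol holds eight of ten; this step is among those counted and lies under that span. On a further step of the class, take 2.3 kcal/mol off the value at M06-2X/def2-TZVP, and the result estimates its reaction energy at ωB97M-V/def2-TZVP, with a margin of 0.8 kcal/mol (how far the span above reaches from its median); the margin tells how well the one level can stand in for the other in this class, not how accurate either is. Worked on this step, -19.5 kcal/mol less 2.3 kcal/mol makes -21.8 kcal/mol; the value computed at ωB97M-V/def2-TZVP is -22.8 kcal/mol; the difference, 1.0 kcal/mol, is outside the margin.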